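Let us look at what hangs on the reacting atoms in `CC(=O)[C:9]#[N+:1][O-:6].C[C:4](c1cccs1)=[O:3]>>CC(=O)[C:9]1=[N:1][O:6][C@@:4](C)(c2cccs2)[O:3]1`. C9 is the carbon of the nitrile oxide; it carries an acetyl group and is bound to N1, which is bound to O6. C4 is the carbonyl carbon of the ketone; it carries a methyl group and a thiophene ring, and O3 is its carbonyl oxygen. On the left N1 bears a formal plus charge and O6 a formal minus charge; on the right both charges are gone. C9-O3 forms and O6-C4 forms, so two new bonds join the molecules. O3-C4 drops to a single bond. C9-N1 is drawn triple on the left and double on the right. The product has a five-membered ring.

The step drawn here, read from left to right, is a 1,3-dipolar cycloaddition of a nitrile oxide to a carbonyl group.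

We have three questions on the board. How high is the saddle point of this step? How many different numbers can we honestly quote for that one saddle point, and how far apart do they lie? And where does the step end up in energy?

To talk about height at all, we need a convention: unless something else is named, an energy here is an electronic energy at ωB97M-V/def2-TZVP on geometries from B3LYP-D3(BJ)/def2-SVP in the gas phase and a barrier is counted from the separated molecules. On that footing the step has a barrier of 13.6 kcal/mol at ωB97M-V/def2-TZVP//B3LYP-D3(BJ)/def2-SVP in the gas phase, in electronic energy, above the separated molecules. This is the bare electronic number, and now we go through the kinds of energy one at a time, with the saddle point itself staying where it is.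

Zero-point energy is the first term we bring in, and with it we write a barrier of 14.1 kcal/mol at ωB97M-V/def2-TZVP//B3LYP-D3(BJ)/def2-SVP in the gas phase, in electronic energy with zero-point energy, above the separated molecules. Enthalpy is the next kind on our list, and the same saddle point now carries a barrier of 13.6 kcal/mol at ωB97M-V/def2-TZVP//B3LYP-D3(BJ)/def2-SVP in the gas phase, in enthalpy, above the separated molecules. Then we move to free energy, with every vibration treated as harmonic, and the calculation places on the board a barrier of 27.2 kcal/mol at ωB97M-V/def2-TZVP//B3LYP-D3(BJ)/def2-SVP in the gas phase, in free energy (harmonic, 1 atm), above the separated molecules.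

The treatment of low modes after Grimme gives each vibration an entropy between that of a harmonic oscillator and that of a free rotor, closer to the rotor the softer the vibration, while zero-point energy and enthalpy stay harmonic. With that treatment we reach a barrier of 28.1 kcal/mol at ωB97M-V/def2-TZVP//B3LYP-D3(BJ)/def2-SVP in the gas phase, in free energy (low modes after Grimme, 1 atm), above the separated molecules.

One choice remains on our list, the standard state. Harmonic free energy in the new standard state stands as a barrier of 25.3 kcal/mol at ωB97M-V/def2-TZVP//B3LYP-D3(BJ)/def2-SVP in the gas phase, in free energy (harmonic, 1 M), above the separated molecules. With the low modes after Grimme, the same change brings us to a barrier of 26.2 kcal/mol at ωB97M-V/def2-TZVP//B3LYP-D3(BJ)/def2-SVP in the gas phase, in free energy (low modes after Grimme, 1 M), above the separated molecules.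

Now the other end of the path: where does the step lead? The step has a -15.4 kcal/mol reaction energy at B3LYP-D3(BJ)/def2-SVP in the gas phase, in electronic energy, between the minima at the two ends of the path. It also has a -26.1 kcal/mol reaction energy at ωB97M-V/def2-TZVP//B3LYP-D3(BJ)/def2-SVP in the gas phase, in electronic energy, between the minima at the two ends of the path.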